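The drawing to read is `CC(C)c1cc[n:7]cc1.[CH2:9]1[O:8][O:4]1>>CC(C)c1cc[n+:7]([O-:8])cc1.[CH2:9]=[O:4]`, and at the reacting atoms of the pyridine it shows N7 joined to two ring carbons, with an isopropyl group on the ring carbon opposite N7.

The step drawn here, read from left to right, is an oxidation of a pyridine at nitrogen to its N-oxide by a dioxirane.

The pyridine is a six-membered ring with N7 as its one nitrogen, and N7 bears neither a hydrogen nor a formal charge. The dioxirane is a three-membered ring of C9, O8 and O4. C9 bears two hydrogens beside its two oxygens, and O8 and O4 are also bonded to each other through O8-O4. Both oxygens are alike as drawn, and the labels mark O8 as the one that ends up on the pyridine. Three bonds carry the drawn change at this oxygen and its neighbours. N7-O8 forms as a new bond. O8-O4 breaks, and O8-C9 breaks in the same step. On the right, N7 bears O8 and a formal plus charge, and O8 bears a formal minus charge. O4-C9 rises to a double bond, which makes the second product formaldehyde.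

Measured from the separated molecules, the two barriers share one level, B3LYP-D3(BJ)/def2-SVP, which also gave geometries and harmonic frequencies; each gas counts as ideal, 1 atm, 298.15 K; in this class two molecules meet at the saddle point. To reach a free energy of activation the electronic barrier is corrected for zero-point energy, for thermal enthalpy and, through minus the temperature times its change, for entropy. +10.1 kcal/mol: that is the correction of this step, whose barrier is 9.1 kcal/mol in electronic energy and 19.2 kcal/mol in free energy. The entropy term alone comes to +10.1 kcal/mol: at the saddle point two molecules move as one unit, and free motion has turned into vibration. 33 steps counted for the class: a median correction of +11.9 kcal/mol, four in five between +9.9 kcal/mol and +12.5 kcal/mol; this step's correction lies inside that range. With 11.9 kcal/mol added, the electronic barrier met the barrier in free energy within 2.0 kcal/mol in at least four of five counted steps; the same serves for a further step of the class. Here: 9.1 kcal/mol plus 11.9 kcal/mol makes 21.0 kcal/mol, against 19.2 kcal/mol computed: 1.8 kcal/mol apart, inside the margin.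

How often such an estimate holds was counted on some computed cases of the class; for further cases it may hold less often.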